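`F[C@@H:5]1[CH2:3][C@H:6]2[CH:10]=[CH:1][C@@H:11]1[CH:9]=[CH:2]2>>F[CH:5]=[CH2:3].[cH:6]1[cH:10][cH:1][cH:11][cH:9][cH:2]1`

`C[C@@H:5]1[CH2:3][C@@H:6]2[CH:10]=[CH:1][C@H:11]1[CH:9]=[CH:2]2>>C[CH:5]=[CH2:3].[cH:6]1[cH:10][cH:1][cH:11][cH:9][cH:2]1`

Read from left to right, both reactions drawn here are of one class: each is a retro-Diels-Alder loss of an alkene from a bicyclooctadiene to an arene.

The single change between the two structures is the group on C5, an atom that loses a bond in the reaction: the fluoro member carries a fluorine there, the methyl member a methyl group. Each molecule is a bicyclooctadiene with bridgehead carbons C6 and C11, linked by three two-carbon bridges: C10 and C1, C9 and C2, each pair drawn with a double bond, and the saturated pair C3 and C5. In both members C6-C3 and C11-C5 break, and no bond forms between atoms that were apart. C5-C3 rises to a double bond, and C6-C10, C6-C2, C1-C11 and C11-C9 gain double-bond character. The two bridgeheads and the four carbons of the unsaturated bridges leave as benzene, alongside fluoroethene from the fluoro member and propene from the methyl member.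

Two barriers that lie 1.0 kcal/mol or less apart count as too close to call; both kinds of energy rest on the geometries computed at B3LYP-D3(BJ)/def2-SVP, and the harmonic frequencies are computed there too; either member's barrier starts from the reactant at its lowest located minimum; every barrier below is computed at B3LYP-D3(BJ)/def2-SVP in the gas phase; a free energy here means 298.15 K and an ideal gas at 1 atm for every molecule.

In electronic energy one finds a barrier of 31.6 kcal/mol for the fluoro member and of 28.5 kcal/mol for the methyl member, a gap of 3.1 kcal/mol with the methyl member as the lower.

The fluoro member's barrier stands at 28.6 kcal/mol and the methyl member's at 25.5 kcal/mol in free energy; between the two lies a gap of 3.1 kcal/mol, the methyl member being the lower.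

The barriers move by -3.0 kcal/mol for the fluoro member and by -3.0 kcal/mol for the methyl member between electronic energy and free energy: taken as the methyl member's barrier less the fluoro member's, the gap is -3.1 kcal/mol before the change and after, the same to the tenth.

Over 130 counted pairs, made of 110 reactions of this class, a barrier's move has a median size of 2.9 kcal/mol, a gap's move one of 0.2 kcal/mol, and eight of ten gaps move by no more than 0.6 kcal/mol; 61 of the pairs have a gap that is called in electronic energy: in free energy the order is kept in 60 of these, turned round in none and too close to call in 1; the class's count takes in this pair too.

As for a further pair of this class, the estimate of the gap in free energy is the gap in electronic energy, to within 0.6 kcal/mol in eight cases of ten; a barrier by itself moves by 2.9 kcal/mol in the median, at least twice as far as a gap (0.2 kcal/mol); these numbers leave aside how near the harmonic treatment comes to the truth.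

Worked on this pair: a move of 0.0 kcal/mol, within the allowance of 0.6 kcal/mol; the methyl member has the lower barrier in electronic energy and in free energy alike: the order holds.

How often such an estimate holds was counted on some computed cases of the class; for further cases it may hold less often.

Outside that comparison, on the same geometries, the more reliable ωB97M-V/def2-TZVP gives electronic barriers of 39.0 kcal/mol for the fluoro member and 35.5 kcal/mol for the methyl member.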